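Let us put the step on the board and look at it slowly: `CC[C:8]#[N+:3][CH2-:1].CS[C:2]#[CH:6]>>CC[C:8]1=[N:3][CH2:1][CH:6]=[C:2]1SC`. The forecaster thought that a nitrile ylide should be a highly nucleophilic and reactive dipole with a high-lying frontier orbital on C1. We read the rest off the drawing before going on. The step drawn here, read from left to right, is a 1,3-dipolar cycloaddition of a nitrile ylide to an alkyne. Partner A is `[CH2-:1][N+:3]#[C:8]CC`, which bears C1, N3 and C8, and partner B is `[CH:6]#[C:2]SC`, which bears C2 and C6. In partner A, C1 is the methylene end and carries the formal negative charge, N3 carries the formal positive charge, and the ethyl group stands on C8. In partner B, the methylthio group stands on C2, and C6 is the terminal carbon. C8-C2 forms and C1-C6 forms in the same step. C2-C6 and N3-C8 are drawn triple on the left and double on the right. The product as drawn holds a five-membered ring.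

Next comes the reasoning from these structures. The forecaster reasoned that the main interaction would be donation from C1 into the alkyne of partner B. The forecaster mistakenly assumed that the methylthio group should leave C6 with the larger coefficient in the accepting orbital of the alkyne, whereas this π donor makes C6 the nucleophilic end, with the larger coefficient in the HOMO. The forecaster argued that the polarizable sulfur should stabilize partial charge collecting at C2. The forecaster concluded that C1 should attack C6 hardest and that C8-C2 should stay clearly longer than C1-C6 at the transition state. The forecaster judged that so reactive a dipole in so exothermic a step should give an early transition state and a low barrier. The forecaster thought that the sulfur donor would raise the acceptor level of the alkyne somewhat and that this would cost a little.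

Now we turn to the calculation, and we begin with the shape of the path. The path runs in one stage. For energies we fix the convention now: energies are given in electronic energy at M06-2X/def2-TZVP//B3LYP-D3(BJ)/def2-SVP in the gas phase and a barrier is counted from the complex of the two partners, unless something else is named. For the height of the step the calculation arrives at a 6.8 kcal/mol barrier at M06-2X/def2-TZVP//B3LYP-D3(BJ)/def2-SVP in the gas phase, in electronic energy, above the complex of the two partners. The blind forecast of 9.0 kcal/mol for the barrier in electronic energy above the complex of the two partners at M06-2X/def2-TZVP//B3LYP-D3(BJ)/def2-SVP in the gas phase proved 2.2 kcal/mol too high. Then the whole step: its energy balance comes out as a -92.3 kcal/mol reaction energy at M06-2X/def2-TZVP//B3LYP-D3(BJ)/def2-SVP in the gas phase, in electronic energy, between the minima at the two ends of the path.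

Now we draw the geometry, one forming bond at a time. We start with the carbon that bears the ethyl group, where the optimised structure has C8-C2 at 2.49 Å at the transition state. The forecast of 2.55 Å for C8-C2 proved 0.06 Å too long, which counts as a hit. On the other side, at the methylene end, the computed geometry has C1-C6 at 2.49 Å. The forecast of 2.25 Å for C1-C6 proved 0.24 Å too short. Side by side, C8-C2 at the transition state, 2.49 Å, and C1-C6, 2.49 Å, are about the same. The yardstick for these two distances is C8-C2 at 1.49 Å at the product end of the path and C1-C6 at 1.50 Å.

What does reaching this geometry cost each partner? The electronic distortion energy of partner A at B3LYP-D3(BJ)/def2-SVP in the gas phase, 8.7 kcal/mol, is larger than that of partner B, 5.0 kcal/mol. In return the partners meet with an electronic interaction energy of -12.4 kcal/mol between the two distorted partners at the transition state at B3LYP-D3(BJ)/def2-SVP in the gas phase. Which pair of frontier orbitals stands closest? The gap from the HOMO of partner A to the LUMO of partner B at B3LYP-D3(BJ)/def2-SVP, 5.2 eV, is smaller than the gap from the HOMO of partner B to the LUMO of partner A at B3LYP-D3(BJ)/def2-SVP, 6.1 eV.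

We also fix the language for electrons and bonds: the bond orders are of Wiberg's kind, in the IAO basis and the charges are IAO charges, at B3LYP-D3(BJ)/def2-SVP. Charge passes between the partners: partner A has given up 0.15 e of charge at the transition state, and partner B has taken up 0.15 e of charge at the transition state. Now the bonds themselves. Across the two new contacts we read C8-C2 with a bond order of 0.17 at the transition state and C1-C6 with a bond order of 0.21. Inside the partners the calculation has C2-C6 with a bond order of 2.58 and C1-N3 with a bond order of 1.46.

How far have the forming bonds come? C8-C2 has covered 16% of the way to its product bond order, and C1-C6 has covered 20% of the way to its product bond order. For this pair the calculation reports a synchronicity of 0.88 at the transition state. On average the two forming bonds stand at 18% of their change in bond order at the transition state. The blind forecast that the transition state would be early holds: the transition state is early.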